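In `C/[C:3](=[N:5]\C(F)(F)F)[O:8][c:2]1ccccc1>>C[C:3]([N:5](C(F)(F)F)[c:2]1ccccc1)=[O:8]` the bond C2-N5 has to be made and the bond C2-O8 has to be broken.

As drawn, from left to right, this step is a Chapman rearrangement.

What is the reactant? It is an imidate ester. C3 carries a methyl group, a double bond to N5 and a single bond to O8, and O8 is joined to C2, a carbon of the phenyl ring. N5 carries a trifluoromethyl group.

Where does the phenyl ring go? C2 passes from O8 to N5 and takes the ring with it. N5 then stands bonded to three carbons: C3, C2 and the carbon of the trifluoromethyl group.

What becomes of the links at C3? O8-C3 rises to a double bond. C3-N5 drops to a single bond.

What is the product? It is an amide, with O8 as the carbonyl oxygen on C3 and N5 as the amide nitrogen.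

Each barrier stands above the reactant at its lowest located minimum; every barrier here is an electronic energy at B3LYP-D3(BJ)/def2-SVP; the geometries are those optimised in the gas phase, and a solvent model enters by single-point energies on them.

This step's barrier is 45.6 kcal/mol in the gas phase and 45.4 kcal/mol in a conductor-like polarizable continuum model of acetonitrile, and the shift is -0.2 kcal/mol.

With 151 steps of this class counted, the median of the shifts is -2.1 kcal/mol, and -3.5 kcal/mol to -1.1 kcal/mol is the span of eight in ten; this step is one of the counted; it lies above that span.

If a further step of this class is in question, the estimate of the barrier in the conductor-like model of acetonitrile is the value in the gas phase less 2.1 kcal/mol; that estimate has a margin of 1.4 kcal/mol, the span's greatest distance from the median; the margin speaks of the shift alone and leaves open whether the continuum model is right; at 1.4 kcal/mol the margin is over half of the median's 2.1 kcal/mol: the rule says which way the barrier shifts rather than how far.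

This step's barrier by the rule is 45.6 kcal/mol less 2.1 kcal/mol, which is 43.5 kcal/mol; computed in the conductor-like model of acetonitrile, the barrier is 45.4 kcal/mol, and that leaves 1.9 kcal/mol, outside the margin; with nothing taken off the gap would be 0.2 kcal/mol: on this step the rule does worse than leaving the barrier as it is.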